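What happens, bond by bond, when two molecules meet in `[CH:2]#[N+:7][O-:6].c1ccc([C:1](c2ccccc2)=[S:9])cc1>>c1ccc([C:1]2(c3ccccc3)[O:6][N:7]=[CH:2][S:9]2)cc1`, and how high is the climb?

Let us start with the frontier orbitals, and for that the two molecules need names: partner A is `[CH:2]#[N+:7][O-:6]`, which bears C2, O6 and N7, and partner B is `[S:9]=[C:1](c1ccccc1)c1ccccc1`, which bears C1 and S9. Partner A has the HOMO of partner A at -7.5 eV at B3LYP-D3(BJ)/def2-SVP and the LUMO of partner A at 0.3 eV at B3LYP-D3(BJ)/def2-SVP. Partner B has the HOMO of partner B at -5.8 eV at B3LYP-D3(BJ)/def2-SVP and the LUMO of partner B at -2.6 eV at B3LYP-D3(BJ)/def2-SVP. Two pairings of an occupied orbital with an empty one are open here, and the natural question is which of them lies closer. The gap from the HOMO of partner A to the LUMO of partner B at B3LYP-D3(BJ)/def2-SVP, 4.9 eV, is smaller than the gap from the HOMO of partner B to the LUMO of partner A at B3LYP-D3(BJ)/def2-SVP, 6.1 eV. Keep that pairing in mind, because only the charges can tell us which way electrons really go.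

Now look at the drawings. As drawn, from left to right, this step is a 1,3-dipolar cycloaddition of a nitrile oxide to a thiocarbonyl group. In partner A, C2 carries one hydrogen and a triple bond to N7, and N7 is joined to O6; N7 has a formal positive charge and O6 a formal negative one. In partner B, C1 carries two phenyl groups and a double bond to S9. Two bonds have to form, C2-S9 and O6-C1, and a ring of five atoms closes from C1, O6, N7, C2 and S9. C2-N7 drops to a double bond, and S9-C1 drops to a single bond.

That leaves three questions. Is there an intermediate on the way? Which new bond has come further at the saddle point? Which partner gives up electrons?

The path runs in one stage. A word on terms: by bond order is meant the Wiberg bond order in the IAO basis, by charge the IAO charge, at B3LYP-D3(BJ)/def2-SVP. The saddle point shows C2-S9 at 2.33 Å and O6-C1 at 2.66 Å at the transition state. Set beside these stand C2-S9 at 1.76 Å at the product end of the path and O6-C1 at 1.43 Å. In terms of progress, C2-S9 has made 32% of its change in bond order at the transition state, and O6-C1 has made 14% of its change in bond order. The bond order of C2-S9 at the transition state, 0.35, is larger than that of O6-C1, 0.13. Along the path O6-C1 lags behind C2-S9. In the old framework the saddle point has C2-N7 with a bond order of 2.14 at the transition state, S9-C1 with a bond order of 1.52 and N7-O6 with a bond order of 1.43. Placing this point on the path, the transition state is early.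

Now the electrons. Partner B has given up 0.07 e of charge at the transition state, and partner A has taken up 0.07 e of charge at the transition state. The atom to look at in partner B is S9, with -0.12 e on S9 at the reactant end of the path and -0.01 e on S9 at the transition state.

Next come the energies, and here the level is ωB97M-V/def2-TZVP//B3LYP-D3(BJ)/def2-SVP in the gas phase, energies are told in electronic energy and a barrier is measured from the complex of the two partners, save where something else is named. What does it cost to bend each partner into shape? The electronic distortion energy of partner B at B3LYP-D3(BJ)/def2-SVP in the gas phase, 0.9 kcal/mol, is smaller than that of partner A, 12.7 kcal/mol. Against that cost stands an electronic interaction energy of -11.8 kcal/mol between the two distorted partners at the transition state at B3LYP-D3(BJ)/def2-SVP in the gas phase.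

How high is the climb, then? The calculation gives a barrier of 12.8 kcal/mol at ωB97M-V/def2-TZVP//B3LYP-D3(BJ)/def2-SVP in the gas phase, in electronic energy, above the complex of the two partners. And where does the step end? The closed ring lies at a reaction energy of -36.6 kcal/mol at ωB97M-V/def2-TZVP//B3LYP-D3(BJ)/def2-SVP in the gas phase, in electronic energy, between the minima at the two ends of the path.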